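How high is the barrier of this step: `S(c1ccc(N)cc1)[C@H:9]1O[C@@H]([C@H](O)CO)[C@H](O)[C@H]1O.c1c2c(C([N:3](C2=O)[O:8])=O)ccc1>>O[C@H]1[C:9](O[C@H]([C@@H]1O)[C@H](O)CO)Sc1ccc(N)cc1.O=C1c2c(cccc2)C(=O)[N:3]1[OH:8]`?

The drawing shows a hydrogen atom transfer to the phthalimide N-oxyl radical.

A sceptic reads the drawings before asking for any energy. The substrate holds a five-membered ring of four carbons and one oxygen. One ring carbon bears a two-carbon side chain with a hydroxyl group on each carbon, and two others bear one hydroxyl group each. C9 is a member of that ring. It carries H9, the ring oxygen and a sulfur atom, and the sulfur is bonded to a benzene ring with an amino group para to it. The phthalimide oxyl has a five-membered imide ring fused to a benzene ring. In that ring N3 is flanked by two carbonyl groups, and N3 bears O8, the oxygen drawn as the radical centre.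

What has to change? C9-H9 breaks and H9-O8 forms. In the product, C9 is drawn as a radical centre beside the sulfur and the ring oxygen, and O8 carries the former H9.

Two things remain open. At the saddle point, how far is H9 from each of its two partners? And does N3-O8, drawn as a single bond on both sides, change in length?

The optimised transition state has 1.29 Å for H9-O8 and 1.27 Å for C9-H9 at the saddle. Set beside these stand C9-H9 at 1.10 Å in the path's first minimum and H9-O8 at 0.98 Å at the path's product end. The neighbouring bond needs its own check, and the computed structures have N3-O8 at 1.26 Å in the path's first minimum, N3-O8 at 1.32 Å at the saddle and N3-O8 at 1.36 Å at the product end of the path.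

Geometry alone puts no price on the step, and an energy needs a stated basis. For the energies here, numbers mean gas-phase electronic energy, measured from the complex of both partners. The origin of energies and coordinates is OrbMol v2 (a neural network potential). The potential imitates ωB97M-V with def2-TZVPD. Every electronic energy holds a correction from a small network trained on related steps at the potential's target DFT level.

So how high is it? The calculation puts the step at a 17.8 kcal/mol barrier. And where does the step finish? Its balance is a 1.8 kcal/mol reaction energy between the two end minima, the products lying together as one complex. Only one starting arrangement and conformer of the partners was followed. Zero-point energy is not part of the electronic energies, while a hydrogen moves in this step. A hydrogen bond that is not drawn joins a hydroxyl hydrogen that stays on its atom to a carbonyl oxygen (two bonds from N3) at all three points.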